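Let us start with what sits where in `O=C[CH2:6][CH2:7][CH3:8]`. C6 carries the aldehyde group and, among its hydrogens, the one we have named H6. Next to it stands C7, a methylene carbon, and C7 carries C8, the methyl carbon at the end of the chain. The aldehyde group therefore sits directly on one of our reacting atoms. The aldehyde carbon and its oxygen carry no label, and we find them in none of the bonds that change.

Now the whole reaction goes on the board: `O=C[CH2:6][CH2:7][CH3:8]>>[CH4:8].O=C[CH:6]=[CH2:7]`. Reading across the arrow, C6-H6 breaks, C8-C7 breaks, C8-H6 forms, and C7-C6 rises to a double bond. That makes two bonds breaking and one forming, with H6 passing from C6 to C8. The reacting atoms C6, H6, C8 and C7 make a ring of four atoms at the transition state. On the right we have `C` and `C=CC=O`, and in the second of these the new double bond stands beside the aldehyde group.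

What would one expect from the structures alone? The forecaster reasoned that four-centre hydrogen shifts should be costly. It reasoned that H6 would move with little overlap between the orbitals that give and receive it. No lone pair or open shell would help, in the forecaster's view. The forecaster thought that the aldehyde group would ease the step a little through conjugation with the forming double bond. The forecaster judged the exchange of bonds to be a poor trade and expected a strongly uphill step. It concluded that such a step should have a late transition state. There C8-C7 should be largely broken and the new double bond nearly formed. The forecaster expected C6-H6 to stretch well before C8-H6 had taken shape. The forecaster argued that H6 would have to be pulled away from C6 before the departing C8 could accept it. The forecaster pictured one transition state and no intermediate, a single concerted stage from end to end.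

Now we walk the path on the board. Two conventions go up in the corner. Barriers are counted from the minimum at the reactant end of the path; unless something else is named they are given in electronic energy, in the gas phase, at B3LYP-D3(BJ)/def2-SVP. Bond orders are Wiberg bond orders in the IAO basis and charges are IAO charges.

We look at the three distances that involve H6 and C8, and at the energy written beside them. 2% into the stretch of the path in which the bonds change, the electronic energy at B3LYP-D3(BJ)/def2-SVP in the gas phase stands at 46.2 kcal/mol above the minimum at the reactant end of the path; C8-H6 is 2.13 Å long (bond order 0.00), C6-H6 is 1.11 Å long (0.83), C8-C7 is 1.84 Å long (0.98).

Next we ask where the top of the climb lies. The transition state comes at 39% of the stretch of the path in which the bonds change. That saddle point is the one to measure. The climb to it comes out as a barrier of 96.3 kcal/mol in electronic energy above the minimum at the reactant end of the path at B3LYP-D3(BJ)/def2-SVP in the gas phase. Beside it we write a barrier of 98.3 kcal/mol in electronic energy above the minimum at the reactant end of the path at ωB97M-V/def2-TZVP//B3LYP-D3(BJ)/def2-SVP in the gas phase. On that height, the blind forecast of 80.0 kcal/mol for the barrier in electronic energy above the minimum at the reactant end of the path at B3LYP-D3(BJ)/def2-SVP in the gas phase lies 16.3 kcal/mol under the calculated value.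

How far have the bond changes come at this saddle point? The blind forecast that the transition state would be late does not hold: judged by how far the bond changes have come, the transition state is central.

Do the bonds change together or one after the other? Bond by bond, C6-H6 is half changed at 27% of the stretch of the path in which the bonds change; C8-C7 is half changed at 38% of that stretch; C8-H6 is half changed at 52% of that stretch. At the saddle point itself we set them side by side. C6-H6 is further along than C8-C7 at the transition state, and at the transition state, C8-C7 is further along than C8-H6. That leaves the two bonds to H6, which we take as a pair. The blind forecast that C6-H6 would change before C8-H6 along the path has the numbers leaning in its favour: they put C6-H6 ahead, though not by enough on every measure for a firm call.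

How many stages does the path have? The forecast that the path would run in one stage holds: the path runs in one stage.

Now we go to the far side of the saddle point and read the same three distances again, with the energy beside them. 75% into the stretch of the path in which the bonds change, the electronic energy at B3LYP-D3(BJ)/def2-SVP in the gas phase stands at 67.4 kcal/mol above the minimum at the reactant end of the path; C8-H6 is 1.09 Å long (bond order 0.73), C6-H6 is 1.95 Å long (0.00), C8-C7 is 2.17 Å long (0.10). The point at 75% of that stretch is not the path's end: its energy stands 46.4 kcal/mol above the minimum at the product end of the path. The calculation gives a reaction energy of 21.0 kcal/mol in electronic energy between the minima at the two ends of the path at B3LYP-D3(BJ)/def2-SVP in the gas phase.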